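Start with the rings and how they are joined. Here is `c12ccccc2[c:5]([n:4]cc1)[C:3]([NH:1][c:2]1ccccc1C(F)(F)F)=[O:6]`, compound P: a benzene ring is bonded through C2 to N1, and the ring carbon beside C2 carries a trifluoromethyl group. From N1 the chain runs to C3 and on to C5, a carbon of an isoquinoline, where a pyridine ring is fused to a benzene ring. Now here is `s1c2c(c(Nc3cc(Cl)c(cc3)Cl)ncn2)c[c:10]1[NH:12][C:8](/C=C/c1ccc(cc1)O)=[O:11]`, compound Q: a thiophene ring is fused to a pyrimidine ring, and C10 of the thiophene ring carries N12. The pyrimidine ring holds an amino link to a dichlorophenyl ring, and C8 leads through an alkene to a phenol ring. Coordinates and energies were computed with the neural network potential OrbMol v2. Now find the bond that moves in each drawing: C3-N1 and C8-N12. Each shows a rotation about the carbon-nitrogen bond of an N-aryl amide. The two centres look alike: a carbonyl carbon with its oxygen, and a nitrogen holding a hydrogen and an aromatic ring carbon. The molecules differ in more than the groups next to the axis. At the moving part itself, C3 carries the ring carbon C5, and C5 is bonded to the ring nitrogen N4, while C8 carries an alkene carbon with no ring nitrogen in reach of the drawing. On the nitrogen side, C2 stands beside the carbon bearing the trifluoromethyl group, while C10 is bonded to the sulfur of the thiophene ring.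

Take compound P first. C2 and H1 of compound P trade places: C2 is on the side of O6 in the first minimum, H1 in the second minimum. C3-N1 of compound P moves from 1.36 Å through 1.44 Å at the saddle to 1.37 Å. What happens between the amide hydrogen and the ring nitrogen? H1···N4 of compound P moves from 2.0 Å through 2.6 Å in the transition structure to 3.8 Å. What else moves? A turn about N1-C2 of compound P comes with the motion, and C3-C5 of compound P turns as well on the way.

Turn now to compound Q. C10 and H12 of compound Q trade places: C10 is on the side of O11 in the first minimum, H12 in the second minimum. C8-N12 of compound Q is 1.38 Å in the first minimum, 1.45 Å at the saddle point and 1.39 Å in the second minimum. A turn about N12-C10 of compound Q comes with the motion. The potential was trained to match ωB97M-V/def2-TZVPD.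

Now for the energies. The measure is gas-phase electronic energy, from the starting form. On the first path you find a barrier of 18.1 kcal/mol for compound P. One starting conformer of each molecule was followed. The end of compound P lies 6.1 kcal/mol above the start. On the second path you meet a 13.0 kcal/mol barrier for compound Q. Each molecule has a single located transition state here, and more may exist. The end of compound Q lies at 0.2 kcal/mol against the start, which counts as level. How do the two barriers compare? From compound Q to compound P the barrier goes up by 5.1 kcal/mol.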